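The bonds to be made and broken stand in the drawn reaction `CCOC(=O)/[CH:5]=[CH:7]\[CH2:1][N:3]=[N+:2]=[N-:9]>>CCOC(=O)[C@@H:5]([CH:7]=[CH2:1])[N:9]=[N+:2]=[N-:3]`: N9-C5 forms and N3-C1 breaks. As drawn, from left to right, this step is a [3,3]-sigmatropic shift of an allylic azide (Winstein rearrangement).

Reading along the reactant, N3, N2 and N9 make up the azide group, attached through N3 to the methylene carbon C1. C1 is joined to C7, C7 is joined to C5, and C5 bears the ester group. In the product, the azide group is attached to C5 through N9, and N3 is now its free end. C1-C7 rises to a double bond and C7-C5 drops to a single bond. C5, which carries the ester group on both sides of the arrow, becomes a stereocentre.

Does the change pass through an intermediate, or over one saddle point? In the calculation, the path has a single stage, and its saddle point has a single imaginary frequency of 321i cm-1. At the transition state, the ester carbonyl group is s-cis to the reacting C7-C5 double bond.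

How long are the two reacting bonds at that point? The optimised structure has 2.07 Å for N9-C5 and 2.15 Å for N3-C1 at the transition state. For scale, the two ends of the path carry an N3-C1 distance of 1.48 Å at the reactant end of the path and an N9-C5 distance of 1.47 Å at the product end of the path.

By bond order is meant the Wiberg bond order in the IAO basis, by charge the IAO charge, at B3LYP-D3(BJ)/def2-SVP. In those terms, which of the two has come further? At the transition state, N9-C5 is less advanced than N3-C1. In numbers, N9-C5 has covered 39% of the way to its product bond order at the transition state, while N3-C1 has covered 66% of the way to its product bond order. The step has a synchronicity of 0.75 at the transition state.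

Where does the saddle point lie between reactant and product? Here the two forming and breaking bonds have made 53% of their change in bond order on average at the transition state, and the saddle point is central.

What of the bonds between the reacting atoms? The carbon chain shows C1-C7 with a bond order of 1.51 at the transition state and C7-C5 with a bond order of 1.40. Along the nitrogen chain stand N2-N9 with a bond order of 1.85 and N3-N2 with a bond order of 1.95.

Does charge move between the two end nitrogens? The computed reactant has -0.19 e on N9 at the reactant end of the path and -0.29 e on N3. The saddle point has -0.29 e on N9 at the transition state and -0.26 e on N3.

How high is the saddle point? Barriers are counted from the reactant at its lowest located minimum; unless something else is named they are given in electronic energy, in the gas phase, at ωB97M-V/def2-TZVP//B3LYP-D3(BJ)/def2-SVP. The calculation places the climb at a barrier of 28.5 kcal/mol in electronic energy above the reactant at its lowest located minimum at ωB97M-V/def2-TZVP//B3LYP-D3(BJ)/def2-SVP in the gas phase.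

Does a change of medium shift that climb? Going from the gas phase to the SMD (solvation model based on density) continuum model of acetonitrile at B3LYP-D3(BJ)/def2-SVP, in electronic energy, moves the barrier, counted from the reactant at its lowest located minimum, by 0.7 kcal/mol, which counts as about the same.

Where does the step end? The computed step closes with a reaction energy in electronic energy between the separate, relaxed molecules of the two sides at ωB97M-V/def2-TZVP//B3LYP-D3(BJ)/def2-SVP in the gas phase that comes to 2.6 kcal/mol.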